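As drawn, the nucleophile `C[S-:9]` carries its formal negative charge on S9, which bears one methyl group. The electrophile `C#C[CH2:5][Br:8]` has the methylene carbon C5 bonded to Br8, to two hydrogens and to the carbon of a terminal triple bond. In the step `C[S-:9].C#C[CH2:5][Br:8]>>C#C[CH2:5][S:9]C.[Br-:8]` the S9-C5 bond forms and the C5-Br8 bond breaks, giving `C#CCSC` and `[Br-]`.

From these structures the forecaster reasoned that the thiolate is a soft, polarizable anion that would stay reactive in a polar continuum. The forecaster argued that the neighbouring triple bond should ease the substitution at the methylene carbon, and that its linear shape would leave the approach open. Bromide was thought to be a good leaving group, so the climb was expected to be an easy one. For the reaction energy, the forecaster judged the new bond to sulfur to be stronger than the bond to bromine that is given up. It reasoned that bromide should be the more stable anion, so that the products would lie clearly below the reactants.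

A convention is needed at this point: energies are given in electronic energy at ωB97M-V/def2-TZVP//B3LYP-D3(BJ)/ma-def2-SVP (with p functions on hydrogen) in a conductor-like polarizable continuum model of acetonitrile, unless something else is named, and a barrier is counted from the separated molecules; the geometries were optimised in that medium too. For the saddle point the calculation finds a barrier in electronic energy above the separated molecules at ωB97M-V/def2-TZVP//B3LYP-D3(BJ)/ma-def2-SVP (with p functions on hydrogen) in a conductor-like polarizable continuum model of acetonitrile that comes to 6.0 kcal/mol. The blind forecast of 10.0 kcal/mol for the barrier in electronic energy above the separated molecules at ωB97M-V/def2-TZVP//B3LYP-D3(BJ)/ma-def2-SVP (with p functions on hydrogen) in a conductor-like polarizable continuum model of acetonitrile was 4.0 kcal/mol too high. The energy balance of the step is a reaction energy in electronic energy between the separate, relaxed molecules of the two sides at ωB97M-V/def2-TZVP//B3LYP-D3(BJ)/ma-def2-SVP (with p functions on hydrogen) in a conductor-like polarizable continuum model of acetonitrile that comes to -43.1 kcal/mol. On this second quantity, the blind forecast of -21.0 kcal/mol for the reaction energy in electronic energy between the separate, relaxed molecules of the two sides at ωB97M-V/def2-TZVP//B3LYP-D3(BJ)/ma-def2-SVP (with p functions on hydrogen) in a conductor-like polarizable continuum model of acetonitrile was 22.1 kcal/mol too high.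

The same saddle point can be quoted in other kinds of energy. With the vibrational ground state included, going from electronic energy to electronic energy with zero-point energy at B3LYP-D3(BJ)/ma-def2-SVP (with p functions on hydrogen) in a conductor-like polarizable continuum model of acetonitrile moves the barrier, counted from the separated molecules, by 0.1 kcal/mol, which counts as about the same. Turning to thermal terms, going from electronic energy to enthalpy at B3LYP-D3(BJ)/ma-def2-SVP (with p functions on hydrogen) in a conductor-like polarizable continuum model of acetonitrile moves the barrier, counted from the separated molecules, by 0.1 kcal/mol, which counts as about the same. The free energy of activation is the free energy of the transition state minus that of the chosen starting point. With the harmonic treatment the optimised structures yield a barrier in free energy (harmonic, 1 atm) above the separated molecules at ωB97M-V/def2-TZVP//B3LYP-D3(BJ)/ma-def2-SVP (with p functions on hydrogen) in a conductor-like polarizable continuum model of acetonitrile that comes to 15.2 kcal/mol. Treating the low modes differently leads to a barrier in free energy (low modes after Grimme, 1 atm) above the separated molecules at ωB97M-V/def2-TZVP//B3LYP-D3(BJ)/ma-def2-SVP (with p functions on hydrogen) in a conductor-like polarizable continuum model of acetonitrile that comes to 15.8 kcal/mol. Changing the standard state as well leaves a barrier in free energy (low modes after Grimme, 1 M) above the separated molecules at ωB97M-V/def2-TZVP//B3LYP-D3(BJ)/ma-def2-SVP (with p functions on hydrogen) in a conductor-like polarizable continuum model of acetonitrile that comes to 14.0 kcal/mol.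

There remains the question of where the count begins. The two partners form a complex on the way to the saddle point, and from that starting point one obtains a barrier in electronic energy above the complex of the two partners at ωB97M-V/def2-TZVP//B3LYP-D3(BJ)/ma-def2-SVP (with p functions on hydrogen) in a conductor-like polarizable continuum model of acetonitrile that comes to 8.4 kcal/mol. In free energy the corresponding figure is a barrier in free energy (low modes after Grimme, 1 atm) above the complex of the two partners at ωB97M-V/def2-TZVP//B3LYP-D3(BJ)/ma-def2-SVP (with p functions on hydrogen) in a conductor-like polarizable continuum model of acetonitrile that comes to 9.4 kcal/mol. At the level of the geometries, counted from the complex of the two partners the barrier in electronic energy at B3LYP-D3(BJ)/ma-def2-SVP (with p functions on hydrogen) in a conductor-like polarizable continuum model of acetonitrile is 1.7 kcal/mol higher than counted from the separated molecules. The depth of the complex is no sharp number here: in a double-zeta basis close partners borrow each other's basis functions, and that lowers both the complex and the transition state by a few kcal/mol against the separated molecules.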